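What does the barrier do when the 2-furyl group on the aldehyde's side chain is replaced by a 3-furyl group?

Start with the drawing, before any number. The 2-furyl member is `CC[c:8]1o[cH:3][cH:4][cH:7]1.c1coc(C[CH:5]=[O:6])c1>>CC[C@:8]12O[C@H:3]([CH:4]=[CH:7]1)[C@@H:5](Cc1ccco1)[O:6]2`. The 3-furyl member keeps `CC[c:8]1[cH:7][cH:4][cH:3]o1` and takes `[O:6]=[CH:5]Cc1ccoc1` as its aldehyde. On the first molecule, C8 carries the ethyl group and C3 carries a hydrogen; both are ring carbons beside the ring oxygen. On the aldehyde, C5 carries a hydrogen, O6 and a methylene group, and the methylene carries the second furan ring. Two bonds form, C3-C5 and C8-O6. C4-C7 rises to a double bond, C3-C4 and C7-C8 drop to single bonds, and C5-O6 drops to a single bond. The one change stands beyond that methylene: the bond to the pendant ring moves from the ring carbon beside its oxygen to the next carbon along. No atom that gains a bond is touched by it.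

From these structures the forecaster reasoned that the methylene would shield the carbonyl from conjugation with the pendant ring. Only weak induction should reach the carbonyl. It reasoned that a ring joined beside its oxygen would pull slightly more strongly than one joined further from it, and that this would amount to very little through a saturated carbon. The forecaster concluded that the two barriers would be about the same, with a very small gap and the 2-furyl member slightly lower if anything.

The level is ωB97M-V/def2-TZVP//B3LYP-D3(BJ)/def2-SVP in the gas phase, the energies are given in electronic energy and a barrier is counted from the separated molecules, unless something else is named. The blind forecast that the two barriers would come out about the same does not hold: the barrier in electronic energy above the separated molecules at ωB97M-V/def2-TZVP//B3LYP-D3(BJ)/def2-SVP in the gas phase for the 2-furyl member, 19.7 kcal/mol, is lower than that for the 3-furyl member, 20.9 kcal/mol. As to size, the blind forecast of 0.3 kcal/mol for the gap between the two barriers in electronic energy above the separated molecules at ωB97M-V/def2-TZVP//B3LYP-D3(BJ)/def2-SVP in the gas phase came out 0.9 kcal/mol too small. In the calculation, the barrier in electronic energy above the separated molecules at ωB97M-V/def2-TZVP//B3LYP-D3(BJ)/def2-SVP in the gas phase of the 3-furyl member lies 1.2 kcal/mol above that of the 2-furyl member.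

Now to each transition state, one bond at a time. Bond orders are Wiberg bond orders in the IAO basis and charges are IAO charges, at B3LYP-D3(BJ)/def2-SVP. The pendant ring is joined through the methylene to C5. The bond to ask about then is C3-C5, and its partner is C8-O6. The optimised structures have C3-C5 at 1.82 Å and C8-O6 at 2.06 Å at the transition state of the 2-furyl member, and C3-C5 at 1.86 Å and C8-O6 at 2.04 Å at the transition state of the 3-furyl member. Set side by side, C3-C5 at the transition state of the 3-furyl member, 1.86 Å, is longer than that bond at the transition state of the 2-furyl member, 1.82 Å. Around the reacting atoms, the two members are about the same in the C8-O6 distance, the charge on C3, the charge on C8, the charge on C5 and the charge on O6, all at the transition state.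

Within each member, the two new bonds can be compared with each other. At the transition state of the 2-furyl member, C3-C5 is further along than C8-O6, and C3-C5 is further along than C8-O6 at the transition state of the 3-furyl member. As for the position on the path, the transition state is central in both members.

The step ends at `CC[C@@]12C=C[C@@H](O1)[C@@H](Cc1ccco1)O2` for the 2-furyl member and at `CC[C@]12C=C[C@H](O1)[C@H](Cc1ccoc1)O2` for the 3-furyl member. The reaction energy in electronic energy between the separate, relaxed molecules of the two sides at ωB97M-V/def2-TZVP//B3LYP-D3(BJ)/def2-SVP in the gas phase for the 3-furyl member, -2.5 kcal/mol, is higher than that for the 2-furyl member, -3.7 kcal/mol.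

Finally, for the same pair, the barrier in electronic energy above the separated molecules at B3LYP-D3(BJ)/def2-SVP in the gas phase for the 3-furyl member, 19.3 kcal/mol, is higher than that for the 2-furyl member, 18.1 kcal/mol.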